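`C=[CH:2]/[N:7]=[C:3](/C)[N:5](C)O`

The ring of atoms in which the bonds change holds four members at the saddle point, C2, N7, C3 and N5, in the step `C=[CH:2]/[N:7]=[C:3](/C)[N:5](C)O>>C=[CH:2][N:5](C)O.C[C:3]#[N:7]`. The bonds that change in this step: a carbon-nitrogen bond forms, two carbon-nitrogen bonds break and a carbon-nitrogen double bond becomes a triple bond; the members of its class, steps that start from one molecule, drawn from a public data set and recomputed here, share this pattern. The sorting looks at the changing bonds and at which of them share an atom, at nothing beyond in the molecule; the members hold up to 9 non-hydrogen atoms.

The reactant is one open-chain molecule. The carbon C3 carries a methyl group, a double bond to N7 and a single bond to N5. N7 bears a vinyl group through C2, the inner carbon of that group, which also carries one hydrogen and a double bond to a methylene end. N5 carries a methyl group and a hydroxy group besides its bond to C3. Across the double bond between C3 and N7, C2 and N5 are drawn on the same side. In the step, N5-C2 forms, joining the nitrogen that bears the hydroxy group to the vinyl carbon. C2-N7 breaks, N5-C3 breaks, and C3-N7 rises to a triple bond. Two molecules result: acetonitrile, in which C3 bears its methyl group and a triple bond to N7, and that nitrogen bears nothing else; and a hydroxylamine, in which N5 now holds the vinyl group through C2 beside its methyl and hydroxy groups.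

The two barriers are taken from the minimum at the reactant end of the path; one level serves throughout, B3LYP-D3(BJ)/def2-SVP, for geometries and harmonic frequencies too; free energies are for an ideal gas at 1 atm, 298.15 K; in this class one molecule passes through the saddle point. From electronic to Gibbs free energy a barrier adds three changes: zero-point energy, thermal enthalpy, and entropy times minus the temperature. In electronic energy the barrier is 70.0 kcal/mol, in free energy 68.5 kcal/mol: this step's correction comes to -1.5 kcal/mol. 36 steps of the class are counted: their median correction is -1.9 kcal/mol, and four of five run from -2.9 kcal/mol to -1.0 kcal/mol; this step's correction lies inside that range. With only the electronic barrier of a further step in hand: take off 1.9 kcal/mol, keep 1.0 kcal/mol as margin; at least four of five counted steps lay inside. Applied here the rule yields 68.1 kcal/mol, the calculation 68.5 kcal/mol; that leaves 0.4 kcal/mol, which is inside the margin.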